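Notes to self on one swap. Start from the drawing: `C[C:2]1=[CH:5][CH:6]=[CH:8]C1.FC(F)[CH:4]=[O:9]>>C[C@@:2]12C[C@@H:8]([CH:6]=[CH:5]1)[C@H:4](C(F)F)[O:9]2`. That is the methyl member. C2 carries the methyl group, and C4, the aldehyde carbon, carries the difluoromethyl group. The methoxy member uses `CO[C:2]1=[CH:5][CH:6]=[CH:8]C1` with the same aldehyde. The one thing swapped is the group on C2: methoxy in place of methyl. Two bonds form, C8-C4 and C2-O9. C4-O9 drops to a single bond, C5-C2 drops to a single bond, C8-C6 drops to a single bond, and C6-C5 rises to a double bond. The varied group stands directly on an atom that gains a bond, C2 bonding to O9. C8, the other ring carbon that gains a bond, is reached from C2 through C5 and C6 or through the ring methylene.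

What would one guess from the structures alone? The forecaster reasoned that the difluoromethyl group would make the aldehyde strongly electron-poor. It argued that the diene would donate into the carbonyl. Anything that enriched the diene should then lower the barrier. The forecaster judged methoxy to be a much stronger donor than methyl. It also pictured C2 carrying positive charge at the transition state. An oxygen on C2 should stabilise that charge better than a methyl group could. The forecaster concluded that the methoxy member should have the lower barrier. It also guessed a size for that gap.

Unless the sentence names something else, read every energy as electronic energy at ωB97M-V/def2-TZVP on geometries from B3LYP-D3(BJ)/def2-SVP in the gas phase and every barrier as measured from the separated molecules. Each member's transition state is the exo one; the endo paths are not compared here. On the direction of the gap: the blind forecast that the methoxy member would have the lower barrier holds: the barrier in electronic energy above the separated molecules at ωB97M-V/def2-TZVP//B3LYP-D3(BJ)/def2-SVP in the gas phase for the methyl member, 11.3 kcal/mol, is higher than that for the methoxy member, 8.0 kcal/mol. The blind forecast of 3.0 kcal/mol for the gap by which the methoxy member would lie below the other, both barriers taken in electronic energy above the separated molecules at ωB97M-V/def2-TZVP//B3LYP-D3(BJ)/def2-SVP in the gas phase, came out 0.3 kcal/mol too small, which counts as a hit. With methoxy in place of methyl on C2, the barrier in electronic energy above the separated molecules at ωB97M-V/def2-TZVP//B3LYP-D3(BJ)/def2-SVP in the gas phase of the methoxy member lies 3.3 kcal/mol below that of the methyl member.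

Now each transition state, bond by bond. The group sits on C2. The next bond to ask about is C2-O9. In the optimised structures, C2-O9 at the transition state of the methyl member, 2.19 Å, is shorter than that bond at the transition state of the methoxy member, 2.28 Å. Bond orders come in here: bond orders are Wiberg bond orders in the IAO basis, at B3LYP-D3(BJ)/def2-SVP. The other forming bond is C8-C4, and the next thing to ask is how far the two forming bonds have come. The two members are about the same in the C8-C4 distance and the mean share of their change in bond order that the two forming bonds have made, all at the transition state. Within each member, the two forming bonds can be set against each other. C8-C4 is further along than C2-O9 at the transition state of the methyl member. Likewise, at the transition state of the methoxy member, C8-C4 is further along than C2-O9. How evenly do the two bonds change? The synchronicity at the transition state of the methyl member, 0.71, is larger than that at the transition state of the methoxy member, 0.58.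

Where does the step end? The reaction energy in electronic energy between the separate, relaxed molecules of the two sides at ωB97M-V/def2-TZVP//B3LYP-D3(BJ)/def2-SVP in the gas phase for the methyl member, -20.8 kcal/mol, and that for the methoxy member, -20.9 kcal/mol, are about the same. A second pair of barriers comes from the geometry calculations themselves: the barrier in electronic energy above the separated molecules at B3LYP-D3(BJ)/def2-SVP in the gas phase for the methoxy member, 3.9 kcal/mol, is lower than that for the methyl member, 7.3 kcal/mol.

How does the barrier go with the C2-O9 distance at the transition state?

In this pair the lower barrier in electronic energy above the separated molecules at ωB97M-V/def2-TZVP//B3LYP-D3(BJ)/def2-SVP in the gas phase goes with the longer C2-O9 distance at the transition state.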